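The bonds that have to be made in `[CH:6]#[N+:7][CH2-:2].C/[N:1]=[CH:5]/CC(F)F>>C[N:1]1[CH2:2][N:7]=[CH:6][C@H:5]1CC(F)F` are C6-C5 and C2-N1, while C5-N1 drops to a single bond. The step drawn here, read from left to right, is a 1,3-dipolar cycloaddition of a nitrile ylide to an imine. The nitrile ylide `[CH:6]#[N+:7][CH2-:2]` is a chain of three atoms. C6 is a terminal carbon with one hydrogen, joined by a triple bond to N7, which carries the formal positive charge. N7 is singly bonded to C2, a methylene end that carries the formal negative charge. The imine `C/[N:1]=[CH:5]/CC(F)F` has its double bond between N1 and C5. N1 bears a methyl group, and C5 bears one hydrogen and a difluoroethyl group. The product `C[N:1]1[CH2:2][N:7]=[CH:6][C@H:5]1CC(F)F` is a neutral five-membered ring of N1, C2, N7, C6 and C5, and the ring's one double bond is what remains of the ylide's triple bond. C2 is now a methylene between two nitrogens, N1 is a tertiary amine nitrogen, and C5 is a stereocentre. Geometries from B3LYP-D3(BJ)/def2-SVP; on them electronic energies in the gas phase, barriers from the separated molecules. This step's barrier reads 3.7 kcal/mol at B3LYP-D3(BJ)/def2-SVP and 5.0 kcal/mol at B3LYP-D3(BJ)/def2-TZVP, a move by +1.3 kcal/mol. Computed alike, 31 steps of its class show a median move of +1.8 kcal/mol; eight of ten are found in the span from +1.3 kcal/mol to +2.7 kcal/mol: this step lies at the lower edge of that span. For a next step computed alike, put the B3LYP-D3(BJ)/def2-TZVP barrier at the B3LYP-D3(BJ)/def2-SVP barrier plus the class's median, allowance 0.9 kcal/mol: in the class itself that held for eight of ten or more of the steps. Left as they are, this step's two barriers are 1.3 kcal/mol apart; the median puts the sum at 5.5 kcal/mol, a distance of 0.5 kcal/mol: within the allowance. This step is one of the 31 steps counted.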